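`N#C[C:4]1=[C:10](C#N)[C@@:2]2(c3ccco3)[CH:9]=[CH:11][C@@H:5]1[CH2:3][CH2:7]2`

The furyl group sits on C2, a bridgehead that carries no hydrogen, while the other bridgehead, C5, carries one hydrogen. Next to C2 stands C10 and next to C5 stands C4; each of these two carries a cyano group, and they share a double bond. C9 and C11 share the other double bond, with C9 on C2 and C11 on C5. A bridge of two methylene carbons joins the bridgeheads, with C7 on C2 and C3 on C5.

The step as drawn is `N#C[C:4]1=[C:10](C#N)[C@@:2]2(c3ccco3)[CH:9]=[CH:11][C@@H:5]1[CH2:3][CH2:7]2>>N#C[c:4]1[c:10](C#N)[c:2](-c2ccco2)[cH:9][cH:11][cH:5]1.[CH2:3]=[CH2:7]`. As drawn, from left to right, this step is a retro-Diels-Alder loss of an alkene from a bicyclooctadiene to an arene. C2-C7 and C5-C3 break, so the bridge leaves as ethylene and C3-C7 rises to a double bond. What remains is an arene ring that carries both cyano groups and the furyl group.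

The forecaster reasoned that forming the arene would supply a large driving force, and that the transition state should come early. The forecaster argued that the bond from the fully substituted C2 would be the weaker one. It reasoned that the furyl ring and the cyano group through C10 would spread any radical or polar character at C2, but it was mistaken about that cyano group: such character can spread into the one on C4, not the one on C10, the middle carbon of the allyl unit. On the forecaster's reasoning, C5 should get less of this help. The forecaster expected C2-C7 to change ahead of C5-C3, yet it expected a single stage with one transition state and no intermediate. The forecaster thought that the new arene ring and the cyano groups would bring the barrier down appreciably.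

Now the calculation. Energies are given in electronic energy at B3LYP-D3(BJ)/def2-SVP in the gas phase, unless something else is named, and a barrier is counted from the minimum at the reactant end of the path. By bond order is meant the Wiberg bond order in the IAO basis.

What do C2-C7 and C5-C3 look like on the way up? 24% into the stretch of the path in which the bonds change, the electronic energy at B3LYP-D3(BJ)/def2-SVP in the gas phase stands at 18.0 kcal/mol above the minimum at the reactant end of the path; C2-C7 is 2.00 Å long (bond order 0.67), C5-C3 is 1.73 Å long (0.82).

Where does the transition state lie? The transition state lies at 47% of the stretch of the path in which the bonds change. The blind forecast that the transition state would be early does not hold: the two breaking bonds have made 51% of their change in bond order at the transition state, on average: by that measure (under 40% early, over 60% late) it is central; where it lies on the way, in per cent of the stretch, is another measure. On the sequence of C2-C7 and C5-C3, the blind forecast that C2-C7 would change before C5-C3 along the path has the numbers leaning its way: they put C2-C7 ahead, though not by enough on every measure for a firm call. The forecast that the path would run in one stage holds: the path has a single stage.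

How high is the climb to this transition state? The calculation puts it at a barrier of 34.0 kcal/mol in electronic energy above the minimum at the reactant end of the path at ωB97M-V/def2-TZVP//B3LYP-D3(BJ)/def2-SVP in the gas phase. Beside it stands a barrier of 25.9 kcal/mol in electronic energy above the minimum at the reactant end of the path at B3LYP-D3(BJ)/def2-SVP in the gas phase. The blind forecast of 32.0 kcal/mol for the barrier in electronic energy above the minimum at the reactant end of the path at B3LYP-D3(BJ)/def2-SVP in the gas phase lies 6.1 kcal/mol over the calculated value.

And the bridge carbons C3 and C7 near the close of the stretch? 99% into the stretch of the path in which the bonds change, the electronic energy at B3LYP-D3(BJ)/def2-SVP in the gas phase stands at 5.7 kcal/mol above the minimum at the reactant end of the path; C2-C7 is 2.64 Å long (bond order 0.05), C5-C3 is 2.59 Å long (0.06).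

At 99% of that stretch the path is not yet at its end: the energy there lies 13.3 kcal/mol above the minimum at the product end of the path. The step has a -7.6 kcal/mol reaction energy in electronic energy between the minima at the two ends of the path at B3LYP-D3(BJ)/def2-SVP in the gas phase.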